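A: Read the reactant as drawn, `CN(C)[c:7]1[c:11]([O:13][CH2:3][CH:6]=[CH2:12])[cH:2][cH:5][cH:4][cH:9]1`. O13 sits on ring carbon C11 and carries an allyl chain made of C3, C6 and C12. The neighbouring ring carbon C7 bears the dimethylamino group.

B: And the product, `CN(C)[C@@:7]1([CH2:12][CH:6]=[CH2:3])[C:11](=[O:13])[CH:2]=[CH:5][CH:4]=[CH:9]1`?

A: There C7 holds both the dimethylamino group and the allyl chain, now attached through C12. C7-C12 forms and O13-C3 breaks. C11-O13 rises to a double bond, so a ketone stands next to a ring carbon with four substituents.

B: The allyl chain turns round, then?

A: Yes. C3-C6 rises to a double bond, and C6-C12 drops to a single bond. The ring of the product is drawn as a cyclohexadienone.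

B: What shape do the reacting atoms take at the saddle point?

A: A boat. The saddle point and the minima on both sides were optimised at B3LYP-D3(BJ)/def2-SVP; every other level is a single point on those geometries.

B: How high is the barrier, and how does the number differ from one level to another? Fix the convention before you quote anything.

A: To settle that, what follows is electronic energy at B3LYP-D3(BJ)/def2-SVP in the gas phase wherever nothing else is named, with each barrier counted from the reactant at its lowest located minimum. For the step at the geometry's own level I have a barrier in electronic energy above the reactant at its lowest located minimum at B3LYP-D3(BJ)/def2-SVP in the gas phase that comes to 35.0 kcal/mol.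

B: Now the other levels, name by name.

A: The next one yields a barrier in electronic energy above the reactant at its lowest located minimum at B3LYP/6-31G(d)//B3LYP-D3(BJ)/def2-SVP in the gas phase that comes to 39.2 kcal/mol. With the dispersion term in the name comes a barrier in electronic energy above the reactant at its lowest located minimum at B3LYP-D3(BJ)/6-31G(d)//B3LYP-D3(BJ)/def2-SVP in the gas phase that comes to 34.7 kcal/mol.

B: And beyond that family?

A: One single point returns a barrier in electronic energy above the reactant at its lowest located minimum at M06-2X/6-31G(d)//B3LYP-D3(BJ)/def2-SVP in the gas phase that comes to 45.5 kcal/mol. Another has a barrier in electronic energy above the reactant at its lowest located minimum at PBE0-D3(BJ)/def2-TZVP//B3LYP-D3(BJ)/def2-SVP in the gas phase that comes to 37.8 kcal/mol. The remaining one has a barrier in electronic energy above the reactant at its lowest located minimum at ωB97X-D/def2-SVP//B3LYP-D3(BJ)/def2-SVP in the gas phase that comes to 44.7 kcal/mol.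

B: What does the product cost against the reactant?

A: At the geometry's own level the calculation finds a reaction energy in electronic energy between the separate, relaxed molecules of the two sides at B3LYP-D3(BJ)/def2-SVP in the gas phase that comes to 15.4 kcal/mol. A single point for contrast has a reaction energy in electronic energy between the separate, relaxed molecules of the two sides at M06-2X/6-31G(d)//B3LYP-D3(BJ)/def2-SVP in the gas phase that comes to 15.0 kcal/mol.

B: Then the shifts of the barrier, in the same order of levels.

A: Going from B3LYP-D3(BJ)/def2-SVP to B3LYP/6-31G(d)//B3LYP-D3(BJ)/def2-SVP, in electronic energy in the gas phase, raises the barrier, counted from the reactant at its lowest located minimum, by 4.2 kcal/mol. Going from B3LYP-D3(BJ)/def2-SVP to B3LYP-D3(BJ)/6-31G(d)//B3LYP-D3(BJ)/def2-SVP, in electronic energy in the gas phase, moves the barrier, counted from the reactant at its lowest located minimum, by 0.3 kcal/mol, which counts as about the same.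

B: And the other three?

A: Going from B3LYP-D3(BJ)/def2-SVP to M06-2X/6-31G(d)//B3LYP-D3(BJ)/def2-SVP, in electronic energy in the gas phase, raises the barrier, counted from the reactant at its lowest located minimum, by 10.6 kcal/mol. Going from B3LYP-D3(BJ)/def2-SVP to PBE0-D3(BJ)/def2-TZVP//B3LYP-D3(BJ)/def2-SVP, in electronic energy in the gas phase, raises the barrier, counted from the reactant at its lowest located minimum, by 2.8 kcal/mol. Going from B3LYP-D3(BJ)/def2-SVP to ωB97X-D/def2-SVP//B3LYP-D3(BJ)/def2-SVP, in electronic energy in the gas phase, raises the barrier, counted from the reactant at its lowest located minimum, by 9.7 kcal/mol.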